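In `[CH:4]#[N+:6][NH-:2].CC(=O)N[CH:7]=[CH2:1]>>CC(=O)N[C@H:7]1[CH:4]=[N:6][NH:2][CH2:1]1`, which bonds must be made and which lost between the labelled atoms, and what sits at those atoms?

The step drawn here, read from left to right, is a 1,3-dipolar cycloaddition of a nitrile imine to an alkene.

C4-C7 and N2-C1 are the two bonds to be made, and none of the drawn bonds breaks outright. C4-N6, triple on the left, is a double bond on the right, and C7-C1 drops to a single bond. Two molecules stand on the left. One is the three-atom chain C4, N6, N2: C4 carries one hydrogen, N6 a formal positive charge, and N2 one hydrogen and a formal negative charge. The other is an acetamide with a vinyl group on its nitrogen: C7 carries that nitrogen and one hydrogen, and C1 is a methylene end with two hydrogens. One molecule stands on the right, with no formal charges: a five-membered ring of C7, C4, N6, N2 and C1. C7 is drawn there as a stereocentre bearing the acetamido group.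

Reaction energies are differences between the separate, relaxed molecules of the two sides; the geometries come from B3LYP-D3(BJ)/def2-SVP and stay the same at both levels; the comparison is of electronic energies in the gas phase. This step's reaction energy reads -60.9 kcal/mol at M06-2X/def2-TZVP and -64.3 kcal/mol at ωB97M-V/def2-TZVP; the shift is -3.4 kcal/mol. Within the class, over 323 counted steps, the median shift is -3.4 kcal/mol, with eight of ten between -4.1 kcal/mol and -2.9 kcal/mol; among those counted, this step lies inside that span. On a further step of the class, take 3.4 kcal/mol off its reaction energy at M06-2X/def2-TZVP to estimate the one at ωB97M-V/def2-TZVP, usually to within 0.7 kcal/mol, as far as that span reaches from the median; such a margin covers the move from one level to the other and says nothing of the error left at the second. On this step -60.9 kcal/mol less 3.4 kcal/mol gives -64.3 kcal/mol, which is the value computed at ωB97M-V/def2-TZVP to the tenth.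

How often such an estimate holds was counted on some computed cases of the class; for further cases it may hold less often.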